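`[H]/N=[CH:8]/[O:7][CH2:3][O:5]C`

Four atoms, C8, O7, C3 and O5, make up the ring at the saddle point of this step, and the reaction as drawn is `[H]/N=[CH:8]/[O:7][CH2:3][O:5]C>>[O:7]=[CH2:3].[H]/N=[CH:8]/[O:5]C`. A class here gathers steps in which the same bonds change; in this step a carbon-oxygen bond forms, two carbon-oxygen bonds break and a carbon-oxygen single bond becomes a double bond; its fellow members are steps that start from one molecule, from two public data sets, recomputed here. Membership goes by the changing bonds and by which of them share an atom, not by what else the molecule bears; the largest member has 10 non-hydrogen atoms.

What is the starting molecule? It is a neutral open chain. C8 bears one hydrogen, a double bond to a nitrogen that carries a hydrogen of its own, and a single bond to O7. O7 is bonded to C3, a methylene carbon. C3 is bonded to O5, and O5 carries a methyl group. C8 and O5 are the two ends of a chain of four atoms, and they share no bond in the reactant.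

Which bonds change? The two ends of that chain join: C8-O5 forms. C8-O7 breaks, and C3-O5 breaks. C3-O7 rises to a double bond.

What comes out? One molecule gives two neutral ones. C3, with its two hydrogens, and O7 make up formaldehyde, held by the new double bond. C8 now bears O5 and its methyl group, in methyl formimidate.

The two barriers told here count from the minimum at the reactant end of the path; in this class one molecule passes through the saddle point; all at B3LYP-D3(BJ)/def2-SVP in the gas phase, the geometries and harmonic frequencies too. At absolute zero the vibrations still hold energy, the zero-point energy; its change up to the saddle point corrects the electronic barrier. A correction of -2.5 kcal/mol leads from this step's barrier of 61.6 kcal/mol in electronic energy to 59.1 kcal/mol with zero-point energy.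

110 of this class's steps give a median correction of -2.7 kcal/mol; their middle four fifths span -3.4 kcal/mol to -1.6 kcal/mol; the step told here lies inside that range. For a further step of the class: its electronic barrier less 2.7 kcal/mol, margin 1.1 kcal/mol: enough in at least four of five counted steps. Here: 58.9 kcal/mol with the median correction, 59.1 kcal/mol by the calculation: 0.2 kcal/mol apart, inside the margin.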